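`C[C-:3]1[NH+]=[N:1][CH2:4][NH:6]1`

One bond has to break, C4-N6, and no new bond has to form. In the reactant `C[C-:3]1[NH+]=[N:1][CH2:4][NH:6]1` the atoms C3, the protonated nitrogen, N1, C4 and N6 make up a ring of five, with a methyl group on C3, a formal negative charge on C3 and a formal positive charge on the protonated nitrogen. Once C4-N6 breaks, the ring is open and the chain `[H]/[N:6]=[C:3](\C)N[N:1]=[CH2:4]` remains.

What happens to the neighbouring bonds? In the drawn structures C3-N6 rises to a double bond, and C4-N1 rises to a double bond as well, while the double bond between N1 and the protonated nitrogen drops to a single bond. The product carries no formal charges, and C4 ends as a terminal methylene group.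

What does the saddle point look like? The reacting atoms form a ring of five atoms there.

Where do the geometries come from, and how are the energies counted? For everything below, the level is B3LYP-D3(BJ)/def2-SVP in the gas phase and the energies are given in electronic energy, unless something else is named; a barrier is counted from the minimum at the reactant end of the path. The saddle point and the minima on both sides were optimised at this level, and every other level is a single point on those geometries.

How far does the barrier move when the level is changed, and in which direction? How high is it at each level?

The dispersion term comes first: at B3LYP-D3(BJ)/def2-SVP, in electronic energy, the D3(BJ) dispersion term moves the barrier, counted from the minimum at the reactant end of the path, by 0.0 kcal/mol, which counts as about the same.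

Next comes the step to another level by name: set against B3LYP-D3(BJ)/def2-SVP, M06-2X/def2-TZVP//B3LYP-D3(BJ)/def2-SVP moves the barrier, counted from the minimum at the reactant end of the path, by 0.4 kcal/mol, which counts as about the same, both in electronic energy in the gas phase.

Then the remaining level: set against B3LYP-D3(BJ)/def2-SVP, ωB97M-V/def2-TZVP//B3LYP-D3(BJ)/def2-SVP lowers the barrier, counted from the minimum at the reactant end of the path, by 1.1 kcal/mol, both in electronic energy in the gas phase.

Now the heights themselves, in the same order of levels. According to the calculation, on the geometries optimised at B3LYP-D3(BJ)/def2-SVP, the saddle point's and those of the minima on both sides, the barrier in electronic energy above the minimum at the reactant end of the path in the gas phase comes to 9.6 kcal/mol at B3LYP-D3(BJ)/def2-SVP, 9.5 kcal/mol at B3LYP/def2-SVP, 9.2 kcal/mol at M06-2X/def2-TZVP and 8.5 kcal/mol at ωB97M-V/def2-TZVP.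

What about the energy of the open chain relative to the ring? At the geometry's own level the step has a -24.8 kcal/mol reaction energy in electronic energy between the minima at the two ends of the path at B3LYP-D3(BJ)/def2-SVP in the gas phase. With the dispersion term left out, the computed value is a -24.9 kcal/mol reaction energy in electronic energy between the minima at the two ends of the path at B3LYP/def2-SVP//B3LYP-D3(BJ)/def2-SVP in the gas phase. The third level in the order yields a -24.7 kcal/mol reaction energy in electronic energy between the minima at the two ends of the path at M06-2X/def2-TZVP//B3LYP-D3(BJ)/def2-SVP in the gas phase. The fourth level closes the series with a -24.3 kcal/mol reaction energy in electronic energy between the minima at the two ends of the path at ωB97M-V/def2-TZVP//B3LYP-D3(BJ)/def2-SVP in the gas phase.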